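`C1C[C:6](=[CH2:5])[C:9](=[CH2:1])C1.c1coc([CH:4]=[S:2])n1>>c1coc([C@@H:4]2[CH2:5][C:6]3=[C:9](CCC3)[CH2:1][S:2]2)n1`

`C1C[C:6](=[CH2:5])[C:9](=[CH2:1])C1.CC[CH:4]=[S:2]>>CC[C@H:4]1[CH2:5][C:6]2=[C:9](CCC2)[CH2:1][S:2]1`

The pair shown is made of two reactions of a single class: each time, from left to right as drawn, a hetero-Diels-Alder reaction of a diene with a thiocarbonyl compound.

The one change between the two structures is the group on C4: the oxazol-2-yl member carries an oxazol-2-yl ring there, the ethyl member an ethyl group. On the left-hand side of each reaction stand two molecules. One is a diene, the same in both members: a five-membered carbon ring in which the neighbouring ring atoms C6 and C9 each carry a methylene end, C5 on C6 and C1 on C9. The other is a thiocarbonyl compound, with C4 double-bonded to S2 and bearing one hydrogen and the varied group. On the right-hand side stands one molecule, a six-membered ring of S2, C4, C5, C6, C9 and C1, fused to the five-membered carbon ring along C6-C9. Two bonds are new in both members: C5-C4 forms, and C1-S2 forms. C5-C6 drops to a single bond, as do C9-C1 and C4-S2, while C6-C9 rises to a double bond. The varied group sits directly on C4, an atom whose bonds change, on both sides. On the right-hand side C4 is a ring carbon bonded to S2 and C5, and the group is its substituent.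

A reaction energy is, for both members, the difference between the separate, relaxed molecules of the two sides, left-hand side subtracted from right-hand side; two reaction energies within 1.0 kcal/mol of each other are too close to call; otherwise the more negative one is named as the lower; the four reaction energies are electronic energies, computed at B3LYP-D3(BJ)/def2-SVP; the structures of reactants and products were optimised once, in the gas phase, and both media use them.

Taken in the gas phase, the reaction energy is -43.1 kcal/mol in the oxazol-2-yl member's case and -46.2 kcal/mol in the ethyl member's: the ethyl member is lower in reaction energy by 3.1 kcal/mol.

The oxazol-2-yl member's reaction energy in a conductor-like polarizable continuum model of toluene amounts to -42.6 kcal/mol, the ethyl member's to -45.2 kcal/mol; the two differ by 2.6 kcal/mol, with the ethyl member the lower.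

On paper, the ethyl member's reaction forwards and the oxazol-2-yl member's backwards add up to an exchange, whose energy is the ethyl member's reaction energy less the oxazol-2-yl member's.

On going from the gas phase to the conductor-like model of toluene the reaction energy of the oxazol-2-yl member shifts by +0.5 kcal/mol, the one of the ethyl member by +1.0 kcal/mol; the difference was -3.1 kcal/mol and becomes -2.6 kcal/mol: a change of 0.5 kcal/mol.

For this class the count runs over 32 pairs, which draw on 54 reactions: signs aside, the median is 0.8 kcal/mol for a reaction energy's shift and 0.1 kcal/mol for a difference's change, and 0.3 kcal/mol bounds the change in eight pairs out of ten; ranking is possible in the gas phase for 26 pairs: in the conductor-like model of toluene the ranking comes out the same in 26, opposite in none, too close to call in none; this pair was itself counted for the class.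

If a further pair from the class is to be judged, the difference in the conductor-like model of toluene can be put equal to the one in the gas phase, a rule that is off by 0.3 kcal/mol or less eight times out of ten; in 26 of the 26 ranked pairs the lower member stays the same; a difference changes by 0.1 kcal/mol in the median, a reaction energy on its own shifts by 0.8 kcal/mol: at least twice as much; whether the continuum model is right in itself, these counts do not say.

For this pair the rule is off by 0.5 kcal/mol, a miss outside the 0.3 kcal/mol that covers eight pairs in ten; in the gas phase as in the conductor-like model of toluene, the lower reaction energy belongs to the ethyl member.

How often such an estimate holds was counted on some computed cases of the class; for further cases it may hold less often.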